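Around the reacting atoms in `C[C:9](=[O:8])[CH:1]=[C:6]=[O:7].c1csc([C:5]#[CH:4])c1>>C[c:9]1[o:8][c:5](-c2cccs2)[cH:4][c:6](=[O:7])[cH:1]1`, the groups are plain to read. C9 carries a methyl group and the carbonyl oxygen O8, and it is joined to C1. C1 bears one hydrogen and is double-bonded to C6, and C6 is double-bonded to O7, so C1, C6 and O7 make up the ketene unit, with the acetyl carbonyl right next to it on C1. The other molecule is a terminal alkyne. C4 bears one hydrogen, C5 bears a thiophene ring, attached through the ring carbon next to sulfur, and C5-C4 is a triple bond. The thiophene ring is drawn the same on both sides of the arrow.

The step drawn here, read from left to right, is a [4+2] cycloaddition of an alpha-oxoketene with an alkyne to a 4H-pyran-4-one.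

Reading across the arrow, the ketene partner offers the four-atom chain O8, C9, C1, C6, and the alkyne offers the two atoms C5 and C4. Two bonds form: O8-C5 joins one end of the chain to the substituted alkyne carbon, and C6-C4 joins the other end to the carbon bearing hydrogen. Within the chain, C9-C1 rises to a double bond, O8-C9 drops to a single bond and C1-C6 drops to a single bond. The triple bond C5-C4 is drawn as a ring double bond in the product. What is new there is a six-membered ring holding one oxygen: O8 now links C9 and C5, and C6, still bearing O7 as a carbonyl, links C1 and C4. The methyl group on C9 and the thiophene ring on C5 stand on the two ring atoms beside O8.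

Electronic energies in the gas phase, barriers from the separated molecules; both levels on geometries from B3LYP-D3(BJ)/def2-SVP. 8.3 kcal/mol at B3LYP-D3(BJ)/def2-SVP, 16.7 kcal/mol at ωB97M-V/def2-TZVP: this step's barrier moves by +8.4 kcal/mol between the two. The class's own record, 127 steps computed alike: a median move of +7.4 kcal/mol, eight of ten from +6.1 kcal/mol to +8.2 kcal/mol: this step lies over the upper end of that span. A next step of this class computed alike: its barrier at B3LYP-D3(BJ)/def2-SVP plus the class's median, give or take 1.3 kcal/mol, is what to expect at ωB97M-V/def2-TZVP: it held in eight of ten or more of these steps. This step's own sum, 15.7 kcal/mol, misses its barrier at ωB97M-V/def2-TZVP by 1.0 kcal/mol: within the allowance; the allowance is the longer of the span's two sides, so a step beyond the span's nearer end can still lie within the allowance; with nothing added the two barriers lie 8.4 kcal/mol apart; this step is itself among the 127 steps counted.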